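I start with the drawing. The reaction as drawn is `C[C:9]1=[C:1](Cl)[C@@H:7]2CC[C@H:2]1[C:5]2=[O:6]>>C[C:9]1=[CH:2]CC[CH:7]=[C:1]1Cl.[C-:5]#[O+:6]`. The left side is one bicyclic molecule built on a six-membered carbon ring. That ring has one double bond and two methylene groups side by side. The double bond runs between C1 and C9. C1 carries the chlorine. C9 carries the methyl group. Next to C1 stands C7, next to C9 stands C2, and each of these two carbons has one hydrogen. Across the ring, C5 joins C7 to C2 as a one-carbon bridge. C5 is the ketone carbon, with O6 on it. So the carbonyl group is bonded to both C7 and C2.

On the right I find two molecules: `C[C:9]1=[CH:2]CC[CH:7]=[C:1]1Cl` and `[C-:5]#[O+:6]`. The ring is still there, with the chlorine on C1 and the methyl group on C9. C5 and O6 have left it as a molecule of their own.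

As drawn, from left to right, this step is a cheletropic loss of carbon monoxide from a cyclic ketone to a diene.

Now the list of what has to change. C7-C5 breaks and C2-C5 breaks, which takes the bridge out. C7-C1 rises to a double bond. C9-C2 rises to a double bond. C1-C9 drops to a single bond. C5-O6 rises to a triple bond.

The two bonds to C5 differ in their neighbours. C7 is attached to the carbon with the chlorine, C2 to the carbon with the methyl group. That leaves me with three open questions. Where along the path does the transition state lie? How high is the barrier? And do C7-C5 and C2-C5 change together, or one after the other?

I fix my conventions now. The level is B3LYP-D3(BJ)/def2-SVP in the gas phase and the energies are given in electronic energy, unless something else is named; a barrier is counted from the minimum at the reactant end of the path. The charges are IAO charges and the bond orders are of Wiberg's kind, in the IAO basis.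

I walk the path from the reactant end. My eyes stay on the two bonds that tie C5 into the bridge: their lengths, their bond orders, and the energy beside them. 2% into the stretch of the path in which the bonds change, the electronic energy at B3LYP-D3(BJ)/def2-SVP in the gas phase stands at 10.2 kcal/mol above the minimum at the reactant end of the path; C7-C5 is 1.62 Å long (bond order 0.85), C2-C5 is 1.62 Å long (0.86).

I note those values and move on to the top of the climb. Where does the top lie? The transition state comes at 48% of the stretch of the path in which the bonds change. How does that place look when I judge it by the bonds? Judged by how far the bond changes have come, the transition state is central.

Now the height. The calculation finds a barrier of 35.3 kcal/mol in electronic energy above the minimum at the reactant end of the path at B3LYP-D3(BJ)/def2-SVP in the gas phase. Beside it I set a barrier of 38.5 kcal/mol in electronic energy above the minimum at the reactant end of the path at ωB97M-V/def2-TZVP//B3LYP-D3(BJ)/def2-SVP in the gas phase.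

Next comes my third question, the one about the two different neighbours. Along the path C2-C5 and C7-C5 change together. I check that at the saddle itself. At the transition state, C2-C5 and C7-C5 are about equally far along. And the profile as a whole? The path has a single stage.

I have one stop left. Past the saddle I look at the same two bonds once more, and at what remains of each bond order on C5. 99% into the stretch of the path in which the bonds change, the electronic energy at B3LYP-D3(BJ)/def2-SVP in the gas phase stands at 18.9 kcal/mol above the minimum at the reactant end of the path; C7-C5 is 2.64 Å long (bond order 0.05), C2-C5 is 2.65 Å long (0.05). The point at 99% of that stretch is not the path's end: its energy stands 10.8 kcal/mol above the minimum at the product end of the path. The whole step carries a reaction energy of 8.1 kcal/mol in electronic energy between the minima at the two ends of the path at B3LYP-D3(BJ)/def2-SVP in the gas phase.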